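`COC(=O)[C:1]1=[CH:11][C@@H:4]2[O:3][C:9](=O)[C@H:6]1[CH:8]=[C:5]2C(C)=O`

The question is which bonds change in this step, and what margin a further step of its class carries on its barrier. A methyl ester group sits on C1 and an acetyl group on C5 in the step `COC(=O)[C:1]1=[CH:11][C@@H:4]2[O:3][C:9](=O)[C@H:6]1[CH:8]=[C:5]2C(C)=O>>COC(=O)[c:1]1[cH:11][cH:4][c:5](C(C)=O)[cH:8][cH:6]1.O=[C:9]=[O:3]`. As drawn, from left to right, this step is a retro-Diels-Alder loss of carbon dioxide from the bicyclic adduct of a 2-pyrone and an alkyne. The reactant holds a six-membered carbon ring in which C1-C11 and C8-C5 are drawn double, while C6-C1, C6-C8, C11-C4 and C4-C5 are drawn single. A bridge of O3 and C9 spans this ring between C4 and C6, with O3 bonded to C4 and C9, a carbonyl carbon, bonded to C6. Each of C4 and C6 carries one hydrogen. The ester-bearing C1 is bonded to C6, and the acetyl-bearing C5 is bonded to C4. C6-C9 and C4-O3 are the two bonds that break. O3 and C9 leave the ring as carbon dioxide, `O=[C:9]=[O:3]`, in which O3-C9 rises to a double bond beside the carbonyl group that C9 already holds. The other product is a methyl benzoate that carries an acetyl group, `COC(=O)[c:1]1[cH:11][cH:4][c:5](C(C)=O)[cH:8][cH:6]1`. There the six ring bonds named above are the bonds of a benzene ring, and the methyl ester and acetyl groups stand opposite each other on it, on C1 and C5. The structures are the gas-phase ones throughout, and a solvent model is laid on them in single-point calculations; one level serves throughout, B3LYP-D3(BJ)/def2-SVP, and the energies are electronic; as its zero a barrier has the reactant at its lowest located minimum. In the gas phase this step's barrier is 17.1 kcal/mol; in a conductor-like polarizable continuum model of acetonitrile it is 16.4 kcal/mol; the shift with the change of medium is -0.7 kcal/mol. Looking at all 367 counted steps of this class, the same change of medium shifts the barrier by -1.0 kcal/mol in the median, and by -1.8 kcal/mol to -0.2 kcal/mol in eight of ten; this step is one of the counted; it lies within that span. Where a further step of this class comes in, the barrier in the conductor-like model of acetonitrile is estimated as the one in the gas phase less 1.0 kcal/mol; the margin on that is 0.8 kcal/mol, the span's greatest distance from the median; the margin is on the shift alone, not on how true the continuum model is; at 0.8 kcal/mol the margin is over half of the median's 1.0 kcal/mol: the rule says which way the barrier shifts rather than how far. This step's barrier by the rule is 17.1 kcal/mol less 1.0 kcal/mol, which is 16.1 kcal/mol; the calculation in the conductor-like model of acetonitrile gives 16.4 kcal/mol, a distance of 0.3 kcal/mol, inside the margin; with nothing taken off the gap would be 0.7 kcal/mol.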